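The reaction is `N[O:7][CH3:6].C[C:9](C)=[CH:1]O>>C[C:9](C)([O:7]N)[C@H:1](O)[CH3:6]`. How high is the barrier, and which of the two forming bonds, C6-C1 or O7-C9, is further along at the transition state? The convention for the answer is given next. The RGD1 data set reports no path followed from this saddle point at a DFT level; it assigned the saddle point to this reaction with a trained classifier. The saddle point and the energies are the set's: electronic energies at B3LYP-D3/TZVP in the gas phase, each side as the set optimised it, each molecule on its own. Ours, at B3LYP-D3(BJ)/def2-SVP on the set's geometries, are the bond orders (Wiberg, IAO basis) and the IAO charges.

Which bonds change? In the reactants the methyl carbon C6 is bonded to O7, and C9 and C1 share a double bond. In the product C6 sits on C1 and O7 sits on C9. So C6-C1 forms, O7-C9 forms, C6-O7 breaks, and C9-C1 drops to a single bond.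

What kind of transition state is this? The reacting atoms C6, O7, C9 and C1 form a ring of four atoms.

How high should the barrier be? The forecaster reasoned that adding a sigma bond to a double bond through four centres is electronically unfavourable, so that the barrier should be very high. It reasoned that the methyl group would have to keep partial bonds to both O7 and C1 at once. The forecaster thought that the enol and the aminooxy leaving group would ease this only in part.

How long should the forming bonds be? The forecaster pictured the methyl group in flight and expected C6-C1 to be long. It reasoned that O7 would close onto the tertiary C9 afterwards, and that O7-C9 should be the longer of the two.

The optimised saddle point stands at a barrier of 64.5 kcal/mol above the separate reactants. On this height, the blind forecast of 83.0 kcal/mol for the barrier lies 18.5 kcal/mol over the calculated value. For the whole step the calculation has a reaction energy that comes to -25.2 kcal/mol. The way back has a reverse barrier of 89.8 kcal/mol above the product.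

The saddle point shows lengths of 2.36 Å for C6-C1 and 1.98 Å for O7-C9 and 2.12 Å for C6-O7 at the transition state. The forecast of 2.15 Å for C6-C1 is 0.21 Å shorter than the calculated value. For the oxygen contact, the forecast of 2.45 Å for O7-C9 is 0.47 Å longer than the calculated value.

How far has each forming bond come? In shares of the change, C6-C1 stands at 40% of its change in bond order, and O7-C9 stands at 39% of its change in bond order.

The answer: a barrier of 64.5 kcal/mol above the separate reactants at B3LYP-D3/TZVP; C6-C1 and O7-C9 equally far along at the transition state. A second calculation, at the more reliable ωB97M-V/def2-TZVP//B3LYP-D3(BJ)/def2-SVP and with each molecule at its lowest located minimum, gives this step a forward barrier of 77.9 kcal/mol.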